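Which groups sit on the reacting atoms of `CN(C)[C:3](=[CH:6]/[CH:10]=[CH2:7])/[CH:5]=[CH:1]\[CH3:2]>>CN(C)[C:3](/[CH:6]=[CH:10]\[CH3:7])=[CH:5]/[CH:1]=[CH2:2]`? A dimethylamino group sits on C3, the middle atom of a seven-carbon chain. At one end of that chain, C2 is a methyl carbon carrying H2, and at the other end, C7 is a methylene end. What has to change? The H2-C7 bond forms and the H2-C2 bond breaks. C2-C1, C5-C3 and C6-C10 each rise to a double bond, while C1-C5, C3-C6 and C10-C7 each drop to a single bond.

The step drawn here, read from left to right, is a [1,7]-sigmatropic hydrogen shift.

What could be said from the drawing alone? The forecaster reasoned that a strong pi donor on C3 would feed electron density to C5 and C6. It reasoned that this group would also keep the double bonds twisted and pre-organise the helical geometry the shift would need. The forecaster expected these effects to lower the barrier somewhat against a bare hydrocarbon triene. And the two ends of the reaction? The forecaster judged the product to be the same compound as the reactant, with methyl and methylene exchanged between the arms on C3. It concluded that the two sides should have equal electronic energy.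

A number needs its terms first: unless something else is named, an energy here is an electronic energy at ωB97M-V/def2-TZVP on geometries from B3LYP-D3(BJ)/def2-SVP in the gas phase, and a barrier is counted from the reactant at its lowest located minimum. On those terms the calculation arrives at a 30.1 kcal/mol barrier in electronic energy above the reactant at its lowest located minimum at ωB97M-V/def2-TZVP//B3LYP-D3(BJ)/def2-SVP in the gas phase. The blind forecast of 22.0 kcal/mol for the barrier in electronic energy above the reactant at its lowest located minimum at ωB97M-V/def2-TZVP//B3LYP-D3(BJ)/def2-SVP in the gas phase came out 8.1 kcal/mol too low.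

Is bare electronic energy the quantity to quote? Counting the vibrational zero point yields a 27.5 kcal/mol barrier in electronic energy with zero-point energy above the reactant at its lowest located minimum at ωB97M-V/def2-TZVP//B3LYP-D3(BJ)/def2-SVP in the gas phase. Enthalpy brings a 26.7 kcal/mol barrier in enthalpy above the reactant at its lowest located minimum at ωB97M-V/def2-TZVP//B3LYP-D3(BJ)/def2-SVP in the gas phase. The next kind of energy comes to a 28.8 kcal/mol barrier in free energy (harmonic, 1 atm) above the reactant at its lowest located minimum at ωB97M-V/def2-TZVP//B3LYP-D3(BJ)/def2-SVP in the gas phase. Does the handling of low modes matter? Treating them apart yields a 28.7 kcal/mol barrier in free energy (low modes after Grimme, 1 atm) above the reactant at its lowest located minimum at ωB97M-V/def2-TZVP//B3LYP-D3(BJ)/def2-SVP in the gas phase. What does a standard state fix? It is the reference concentration or pressure at which each species is taken to be present when its free energy is quoted. Moved to the molar reference, the harmonic figure reads as a 28.8 kcal/mol barrier in free energy (harmonic, 1 M) above the reactant at its lowest located minimum at ωB97M-V/def2-TZVP//B3LYP-D3(BJ)/def2-SVP in the gas phase. The low-mode figure becomes a 28.7 kcal/mol barrier in free energy (low modes after Grimme, 1 M) above the reactant at its lowest located minimum at ωB97M-V/def2-TZVP//B3LYP-D3(BJ)/def2-SVP in the gas phase.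

Does the number depend on the method? With the saddle point and the minima on both sides kept as optimised at B3LYP-D3(BJ)/def2-SVP, the barrier in electronic energy above the reactant at its lowest located minimum in the gas phase comes to 22.1 kcal/mol at B3LYP-D3(BJ)/def2-SVP, 28.4 kcal/mol at M06-2X/def2-TZVP, 20.6 kcal/mol at PBE0-D3(BJ)/def2-SVP and 30.1 kcal/mol at ωB97M-V/def2-TZVP. What does each method do beside the one that made the geometries? Set against B3LYP-D3(BJ)/def2-SVP, M06-2X/def2-TZVP//B3LYP-D3(BJ)/def2-SVP raises the barrier, counted from the reactant at its lowest located minimum, by 6.3 kcal/mol, both in electronic energy in the gas phase. Set against B3LYP-D3(BJ)/def2-SVP, PBE0-D3(BJ)/def2-SVP//B3LYP-D3(BJ)/def2-SVP lowers the barrier, counted from the reactant at its lowest located minimum, by 1.5 kcal/mol, both in electronic energy in the gas phase.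

Where does the step lead? The path closes with a reaction energy in electronic energy between the minima at the two ends of the path at ωB97M-V/def2-TZVP//B3LYP-D3(BJ)/def2-SVP in the gas phase that comes to 0.0 kcal/mol. The geometry method itself returns a reaction energy in electronic energy between the minima at the two ends of the path at B3LYP-D3(BJ)/def2-SVP in the gas phase that comes to 0.0 kcal/mol. The separate molecules have a reaction energy in electronic energy between the separate, relaxed molecules of the two sides at ωB97M-V/def2-TZVP//B3LYP-D3(BJ)/def2-SVP in the gas phase that comes to 0.0 kcal/mol. The blind forecast of 0.0 kcal/mol for the reaction energy in electronic energy between the separate, relaxed molecules of the two sides at ωB97M-V/def2-TZVP//B3LYP-D3(BJ)/def2-SVP in the gas phase came out exactly right, which counts as a hit.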